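A: Start with the ether as drawn, `COc1ccccc1[C:2]([O:6][CH2:4][CH:9]=[CH2:8])=[CH2:1]`. C2 carries an aryl ring, and a methoxy group sits on the ring carbon next to the one bound to C2. C2 also holds O6 and the methylene end C1. O6 leads to the methylene C4, then to C9, which bears one hydrogen, and on to the methylene end C8.

B: So the aryl ring stands on a reacting atom, and C4, C9 and C8 bear no substituent. Which bonds change?

A: C1-C8 forms and O6-C4 breaks. C2-O6 rises to a double bond, and so does C4-C9. C1-C2 and C9-C8 each drop to a single bond. The product is `C=CCCC(=O)c1ccccc1OC`.

B: And the fork?

A: Both paths make and break the same bonds, through a ring of six reacting atoms. They go by the names chair and boat: at the saddle point, those six atoms lie roughly as in the chair or the boat form of cyclohexane.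

B: What would one expect from the drawing alone?

A: The forecaster reasoned that the chair would keep the two partial pi systems staggered. The forecaster argued that a boat would force the developing double bonds into a geometry less favourable for overlap. The forecaster expected that the aryl group on C2 would act on both transition states in much the same way. The forecaster thought that the unsubstituted allyl carbons would offer nothing to reverse the order. The forecaster expected that the chair path would have the lower barrier. The forecaster also guessed a size for the gap. The setting, unless another is named: electronic energy, ωB97M-V/def2-TZVP//B3LYP-D3(BJ)/def2-SVP, the gas phase, with a barrier measured from the reactant at its lowest located minimum. On the order of the two paths, the blind forecast that the chair path would have the lower barrier holds: the barrier in electronic energy above the reactant at its lowest located minimum at ωB97M-V/def2-TZVP//B3LYP-D3(BJ)/def2-SVP in the gas phase on the chair path, 28.4 kcal/mol, is lower than that on the boat path, 33.8 kcal/mol. The blind forecast of 5.5 kcal/mol for the gap by which the chair path would lie below the other, both barriers taken in electronic energy above the reactant at its lowest located minimum at ωB97M-V/def2-TZVP//B3LYP-D3(BJ)/def2-SVP in the gas phase, came out 0.1 kcal/mol too large, which counts as a hit.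

B: State the gap from the calculation itself.

A: In the calculation, the barrier in electronic energy above the reactant at its lowest located minimum at ωB97M-V/def2-TZVP//B3LYP-D3(BJ)/def2-SVP in the gas phase of the boat path lies 5.4 kcal/mol above that of the chair path. Of the two, the chair path is favoured over the boat path, of the paths computed.

B: Both paths end at the same ketone. What of the overall energy?

A: The reaction energy in electronic energy between the reactant and the product, each at its lowest located minimum at ωB97M-V/def2-TZVP//B3LYP-D3(BJ)/def2-SVP in the gas phase on the chair path, -21.7 kcal/mol, and that on the boat path, -21.7 kcal/mol, are about the same.

B: And with the energies from the optimisation itself?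

A: There, the barrier in electronic energy above the reactant at its lowest located minimum at B3LYP-D3(BJ)/def2-SVP in the gas phase on the boat path, 28.0 kcal/mol, is higher than that on the chair path, 23.6 kcal/mol.

B: Now the saddle points. How far along are they?

A: By bond order is meant the Wiberg bond order in the IAO basis, by charge the IAO charge, at B3LYP-D3(BJ)/def2-SVP. On position along the path, the transition state is central in both paths. Bond by bond, at the boat transition state, C1-C8 is less advanced than O6-C4. The two paths are about the same in the charge on C1, the charge on O6, the charge on C4 and the charge on C8, all at the transition state.

B: Then the geometries, side by side.

A: For the forming bond, C1-C8 at the chair transition state, 2.31 Å, is shorter than that bond at the boat transition state, 2.40 Å. For the breaking bond, O6-C4 at the boat transition state, 1.93 Å, is longer than that bond at the chair transition state, 1.88 Å.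

B: Does the length of the forming bond go along with the barrier here?

A: In this pair the lower barrier in electronic energy above the reactant at its lowest located minimum at ωB97M-V/def2-TZVP//B3LYP-D3(BJ)/def2-SVP in the gas phase goes with the shorter C1-C8 distance at the transition state.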